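Question: in the fragmentation `[H]/N=[CH:7]\[N:5](C)[CH2:9][NH:1]O>>C[N:5]=[CH2:9].[H]/N=[CH:7]\[NH:1]O`, where on the path does the transition state lie, how high is it, and in which order do the bonds change?

The ring in which the bonds change has four atoms: N1, C7, N5 and C9. In the reactant `[H]/N=[CH:7]\[N:5](C)[CH2:9][NH:1]O` three sides of this ring are bonds already. C7, the carbon of the imine group, is bonded to N5; N5, which also carries a methyl group, is bonded to the methylene carbon C9; and C9 is bonded to N1, the nitrogen that carries the hydroxyl group. The fourth side, between N1 and C7, is open. The products are `C[N:5]=[CH2:9]` and `[H]/N=[CH:7]\[NH:1]O`. Reading them against the reactant shows what has to happen. N1-C7 forms. N5-C7 breaks, and C9-N1 breaks. C9-N5 rises to a double bond, and it is the one link of the ring that stays within a single fragment. In sum, the hydroxylamine nitrogen passes from the methylene carbon to the imine carbon, and the methyl-bearing nitrogen leaves with the methylene group.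

Three things are open. How do the three bonds stand in the middle of the stretch in which they change? Where does the transition state come, and what does it cost? Does C9-N1 change along with the other two or apart from them?

Two conventions come before any number. For the bonds, by bond order is meant the Wiberg bond order in the IAO basis, by charge the IAO charge. For the energies, barriers are counted from the minimum at the reactant end of the path; unless something else is named they are given in electronic energy, in the gas phase, at B3LYP-D3(BJ)/def2-SVP.

The place to look at now is the imine carbon C7, which has N1 on one side and N5 on the other, while C9 still holds N1. In the calculation, 49% into the stretch of the path in which the bonds change, the electronic energy at B3LYP-D3(BJ)/def2-SVP in the gas phase stands at 69.3 kcal/mol above the minimum at the reactant end of the path; N1-C7 is 1.67 Å long (bond order 0.63), N5-C7 is 1.90 Å long (0.57), C9-N1 is 1.53 Å long (0.87).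

Next comes the top of the profile. On its position, the transition state comes at 64% of the stretch of the path in which the bonds change. The computed path has a barrier in electronic energy above the minimum at the reactant end of the path at B3LYP-D3(BJ)/def2-SVP in the gas phase that comes to 74.3 kcal/mol. A single-point energy on the same geometries gives a barrier in electronic energy above the minimum at the reactant end of the path at ωB97M-V/def2-TZVP//B3LYP-D3(BJ)/def2-SVP in the gas phase that comes to 74.3 kcal/mol.

What remains is the sequence, and here the bond to watch is the one between the methylene carbon and the hydroxylamine nitrogen. As for the sequence, along the path N1-C7 changes before C9-N1. Measured against the other breaking bond, along the path C9-N1 lags behind N5-C7.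

Finally the product end, where the question is what is left of the four-atom ring between the two fragments: 100% into the stretch of the path in which the bonds change, the electronic energy at B3LYP-D3(BJ)/def2-SVP in the gas phase stands at 46.0 kcal/mol above the minimum at the reactant end of the path; N1-C7 is 1.41 Å long (bond order 1.08), N5-C7 is 2.51 Å long (0.02), C9-N1 is 2.25 Å long (0.08).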